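In the reaction `C/[N:8]=[N+:9](\C)[N-:2]c1cc(F)cc(F)c1.Cl[C:1]#[CH:6]>>C[N:8]1[N:9](C)[N:2](c2cc(F)cc(F)c2)[C:1](Cl)=[CH:6]1`, N2 carries a difluorophenyl ring, N8 and N9 each carry a methyl group, C1 carries a chlorine and C6 a hydrogen. N8 and N2 are the two ends of a chain of three nitrogens with N9 between them, N9 bears a positive formal charge and N2 a negative one. N8-C6 and N2-C1 are the new bonds, N8-N9 drops to a single bond, C1-C6 drops to a double bond, and a ring of five atoms closes.

The step drawn here, read from left to right, is a 1,3-dipolar cycloaddition of an azimine to an alkyne.

The forecaster reasoned that the azimine would have to bend on the way to the saddle point. It thought the chloroalkyne only a moderate partner. The barrier should be that of an ordinary cycloaddition that is not especially fast. For the overall energy, the forecaster reasoned that two sigma bonds would replace two pi bonds. Three adjacent nitrogens with repelling lone pairs should count against this. Partial loss of the aryl conjugation at N2 should do the same. The high energy of the azimine should still leave the step markedly exothermic.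

Unless something else is named, an energy here is an electronic energy at ωB97M-V/def2-TZVP on geometries from B3LYP-D3(BJ)/def2-SVP in the gas phase, and a barrier is counted from the separated molecules. The calculation arrives at a 15.7 kcal/mol barrier in electronic energy above the separated molecules at ωB97M-V/def2-TZVP//B3LYP-D3(BJ)/def2-SVP in the gas phase. As for the height of the climb, the blind forecast of 14.0 kcal/mol for the barrier in electronic energy above the separated molecules at ωB97M-V/def2-TZVP//B3LYP-D3(BJ)/def2-SVP in the gas phase was 1.7 kcal/mol too low, which counts as a hit.

The same saddle point can be quoted in other kinds of energy. The next kind brings a 16.3 kcal/mol barrier in electronic energy with zero-point energy above the separated molecules at ωB97M-V/def2-TZVP//B3LYP-D3(BJ)/def2-SVP in the gas phase. Enthalpy comes next, with a 15.8 kcal/mol barrier in enthalpy above the separated molecules at ωB97M-V/def2-TZVP//B3LYP-D3(BJ)/def2-SVP in the gas phase. The step to free energy yields a 27.8 kcal/mol barrier in free energy (harmonic, 1 atm) above the separated molecules at ωB97M-V/def2-TZVP//B3LYP-D3(BJ)/def2-SVP in the gas phase. The treatment of low modes after Grimme gives each vibration an entropy between that of a harmonic oscillator and that of a free rotor, the closer to the rotor the softer the vibration, while zero-point energy and enthalpy stay harmonic. That treatment yields a 28.3 kcal/mol barrier in free energy (low modes after Grimme, 1 atm) above the separated molecules at ωB97M-V/def2-TZVP//B3LYP-D3(BJ)/def2-SVP in the gas phase. The other standard state brings a 25.9 kcal/mol barrier in free energy (harmonic, 1 M) above the separated molecules at ωB97M-V/def2-TZVP//B3LYP-D3(BJ)/def2-SVP in the gas phase. With the Grimme treatment it brings a 26.4 kcal/mol barrier in free energy (low modes after Grimme, 1 M) above the separated molecules at ωB97M-V/def2-TZVP//B3LYP-D3(BJ)/def2-SVP in the gas phase.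

The count can also start from the complex that the two partners form. From that zero the calculation has a 20.2 kcal/mol barrier in electronic energy above the complex of the two partners at ωB97M-V/def2-TZVP//B3LYP-D3(BJ)/def2-SVP in the gas phase. The same zero carries a 23.4 kcal/mol barrier in free energy (harmonic, 1 M) above the complex of the two partners at ωB97M-V/def2-TZVP//B3LYP-D3(BJ)/def2-SVP in the gas phase.

The path ends in the ring. The step has a reaction energy of -49.8 kcal/mol in electronic energy between the minima at the two ends of the path at ωB97M-V/def2-TZVP//B3LYP-D3(BJ)/def2-SVP in the gas phase. The geometry level has a reaction energy of -47.3 kcal/mol in electronic energy between the minima at the two ends of the path at B3LYP-D3(BJ)/def2-SVP in the gas phase. The two sides show a reaction energy of -60.8 kcal/mol in electronic energy between the separate, relaxed molecules of the two sides at ωB97M-V/def2-TZVP//B3LYP-D3(BJ)/def2-SVP in the gas phase. The blind forecast of -38.0 kcal/mol for the reaction energy in electronic energy between the separate, relaxed molecules of the two sides at ωB97M-V/def2-TZVP//B3LYP-D3(BJ)/def2-SVP in the gas phase was 22.8 kcal/mol too high.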